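A: The forecaster saw the structures, the bonds that change, the level, the medium and what was asked. It saw no number of the calculation. The reaction as drawn is `CCS[C@](C)([N@@H+:5]1CCC[C@H]1C(=O)NCc1cc(F)c(O[C@H]2CC[C@@H](C)CC2)c(F)c1)[O-:3].c1c[nH:6][c:9](cc1)=[O:10]>>[OH:3][C@@](C)([N:5]1CCC[C@H]1C(NCc1cc(c(c(c1)F)O[C@H]1CC[C@H](CC1)C)F)=O)SCC.c1[c:9]([n:6]ccc1)[OH:10]`.

B: What can be read off that drawing?

A: The substrate carries a formal positive charge on N5, which bears H5, and a formal negative charge on O3. Both atoms sit on one carbon, which also bears a sulfur and a methyl group. The pyridone has H6 on its ring nitrogen N6, and O10 stands on the neighbouring C9.

B: Which bonds change?

A: O3-H6 and H5-O10 form, while N5-H5 and N6-H6 break.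

B: And what kind of step is that?

A: As drawn, the step is a proton relay through 2-pyridone that turns a zwitterionic tetrahedral adduct into the neutral form.

B: What did the forecaster make of the energy?

A: The forecaster thought the charge-separated reactant very high in energy. It expected the collapse of those charges to be strongly downhill even after the cost of what it mistook for the less favourable tautomer; in the gas phase the free hydroxypyridine is in fact slightly more stable than the pyridone. The forecaster pictured a tight, pre-organised ring of the two molecules. The forecaster reasoned that the heavy atoms would hardly need to move in such a ring. The forecaster inferred its figure for the barrier from those two thoughts.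

B: And the two hydrogens?

A: The forecaster judged the alkoxide oxygen O3 the strongest base present. It expected H6 to move first. H6 should sit in a stretched bond to O3 at the saddle, shared with N6. H5 should stay mostly on N5 and feel a short, strong pull toward O10. The forecaster concluded with one length for each of the two forming bonds.

B: Then to the numbers. What stands behind them?

A: For all that comes now, energies are gas-phase electronic energy, counted from the minimum at the start of the path, where nothing else is named; at the reactant end the molecules form a single complex. OrbMol v2 (a neural network potential) provided the energies and coordinates.

B: How do the two minima compare?

A: The calculation comes out with a -2.8 kcal/mol reaction energy between the minima at either end, where the products lie together as one complex. At this level, and between these minima, the step is less downhill than the forecaster expected.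

B: How high is the climb?

A: The computed saddle point gives a barrier of 4.3 kcal/mol. The blind forecast of 3.0 kcal/mol for the barrier lay 1.3 kcal/mol too low. The path was followed from one initial conformer.

B: Now the geometry. Begin with the bond that H6 gives up.

A: The optimised structures have N6-H6 of length 1.05 Å at the path's reactant end, and then an N6-H6 distance of 1.35 Å at the transition state.

B: And the bond that H6 makes?

A: For that bond the computation yields O3-H6 measuring 1.00 Å at the product end of the path, and then an O3-H6 distance of 1.15 Å in the transition state. The forecast of 1.15 Å for O3-H6 proved right to the printed digit.

B: What about the other hydrogen?

A: On its nitrogen side the optimised structures have N5-H5 at 1.05 Å at the path's reactant end, and then an N5-H5 distance of 1.12 Å at the saddle point. N5-H5 in the transition structure, 1.12 Å, is shorter than N6-H6, 1.35 Å.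

B: How far has each bond changed?

A: Wiberg bond orders are those of GFN2-xTB. Around H6 the computed values are a bond order of 0.52 for O3-H6 at the saddle and a bond order of 0.35 for N6-H6. Around H5 they are a bond order of 0.67 for N5-H5 and a bond order of 0.22 for H5-O10. The pyridone's carbon-oxygen bond shows a bond order of 1.37 for O10-C9.

B: That leaves the distance from H5 to O10.

A: Here the computation shows H5-O10 measuring 1.00 Å at the product end, and then an H5-O10 distance of 1.44 Å in the transition state. The guess of 1.50 Å for H5-O10 proved 0.06 Å too long. The potential was built to copy ωB97M-V with def2-TZVPD. The energy of the saddle point was lowered by three tenths of a kcal/mol, a shift fitted to DFT on like steps.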